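`C[C:4]([CH:1]=[CH2:6])=[CH2:2].O=C1OC[CH:7]=[CH:8]1>>C[C:4]1=[CH:1][CH2:6][C@H:7]2COC(=O)[C@H:8]2[CH2:2]1`

`CO[C:4]([CH:1]=[CH2:6])=[CH2:2].O=C1OC[CH:7]=[CH:8]1>>CO[C:4]1=[CH:1][CH2:6][C@H:7]2COC(=O)[C@H:8]2[CH2:2]1`

Each of the two reactions drawn here, read from left to right, is a Diels-Alder reaction.

The single change between the two: the methyl member carries a methyl group on C4, and the methoxy member carries a methoxy group there, attached through its oxygen. Each diene is a chain of four carbons in the order C6, C1, C4, C2, with double bonds at C6-C1 and C4-C2. The partner is the same molecule in both reactions: a five-membered lactone ring holding a carbonyl group, a ring oxygen, a methylene group and the C7-C8 double bond, with C8 attached to the carbonyl carbon. Two bonds form, C6-C7 and C2-C8, and no single bond breaks. C6-C1, C4-C2 and C7-C8 each drop to a single bond, and C1-C4 rises to a double bond. Now the position of the group: C4 is an inner carbon of the diene. It belongs to neither new bond, while C2, its direct neighbour, belongs to one of them. Each product has a new six-membered ring made of C4, C1, C6, C7, C8 and C2, fused to the lactone along C7-C8. Its one carbon-carbon double bond is C1-C4, so the methyl or methoxy group ends up on an alkene carbon.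

The energies at both levels rest on the geometries optimised at B3LYP-D3(BJ)/def2-SVP; a gap is called only where it is larger than 1.0 kcal/mol; both members' barriers are counted from the separated molecules; electronic energy and the gas phase hold for every barrier here. Each member's transition state is the exo one; the endo paths are not compared here.

The barriers at B3LYP-D3(BJ)/def2-SVP are 15.0 kcal/mol for the methyl member and 16.0 kcal/mol for the methoxy member: the two lie 1.0 kcal/mol apart, too close to call.

The methyl member's barrier stands at 21.6 kcal/mol and the methoxy member's at 23.0 kcal/mol at ωB97M-V/def2-TZVP: the methyl member has the lower one, by 1.4 kcal/mol.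

Set against B3LYP-D3(BJ)/def2-SVP, ωB97M-V/def2-TZVP moves the methyl member's barrier by +6.6 kcal/mol and the methoxy member's by +7.0 kcal/mol; the gap between the two, counted as the methoxy member's barrier less the methyl member's, changes from +1.0 kcal/mol to +1.4 kcal/mol, by 0.4 kcal/mol.

Taking the counted pairs of the class together, 3,504 pairs of 3,747 reactions, barriers move by 6.8 kcal/mol in the median, gaps by 0.4 kcal/mol, each taken without its sign; in eight of ten pairs the gap moves by 0.8 kcal/mol at most; the order that is called at B3LYP-D3(BJ)/def2-SVP, in 2,050 pairs, stands at ωB97M-V/def2-TZVP in 1,708, is turned round in 3 and is too close to call in 339; this pair is one of those counted.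

If a further pair of this class is in question, what the gap is at B3LYP-D3(BJ)/def2-SVP serves as the estimate at ωB97M-V/def2-TZVP, and 0.8 kcal/mol is what eight of ten keep within; a single barrier is another matter: its median move, 6.8 kcal/mol, is at least twice the gap's, 0.4 kcal/mol; these numbers leave aside how near either level comes to the truth.

With 0.4 kcal/mol, the move of this pair's gap lies within the 0.8 kcal/mol that eight of ten keep; and an order that cannot be called at B3LYP-D3(BJ)/def2-SVP is called at ωB97M-V/def2-TZVP: the lower barrier is the methyl member's.

How often such an estimate holds was counted on some computed cases of the class; for further cases it may hold less often.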